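On the page stands the whole step: `n1c(nccc1)N1CCN(CC1)C(/[CH:5]=[CH:6]/C=C/[C@H](O)Cc1ccc(OC)c(c1)OC)=O.[CH:3]1C[CH:8]=[CH:1][CH:7]=1>>C1CN(CCN1c1ncccn1)C(=O)[C@@H:5]1[C@H:3]2C[C@H:8]([CH:1]=[CH:7]2)[C@H:6]1/C=C/[C@H](O)Cc1ccc(c(c1)OC)OC`. On the left, the substrate carries a long chain with two carbon-carbon double bonds in a row. The one between C5 and C6 sits next to the amide carbonyl, which is attached at C5, and C6 bears the further alkene of the chain. The amide nitrogen belongs to a six-membered ring with a second nitrogen, and that one bears a pyrimidine ring. The other molecule is a five-membered carbon ring with double bonds C8=C1 and C7=C3, and its methylene carbon joins C3 and C8. On the right, C6-C8 and C5-C3 are new bonds. C6-C5, C8-C1 and C7-C3 each drop to a single bond, and C1-C7 turns into a double bond. That methylene carbon now stands as a bridge between C3 and C8.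

This is a Diels-Alder reaction.

The forecaster was shown the structures, the changing bonds, the method and what was asked, and no number. The forecaster reasoned that the alkene would be only modestly activated. It argued that a tertiary amide would pull less on the alkene than an ester or ketone because nitrogen lone-pair donation would compete with the carbonyl. It reasoned that the vinyl group on C6 would lower the acceptor orbital somewhat and would stabilise the reactant too. The forecaster expected the barrier to include the loss of contacts gained when the partners associate. The forecaster judged that these points together would give its figure for the barrier.

The forecaster pictured a fairly compact, early transition state. The amide should polarise the alkene and make C6 the electrophilic end, which would favour earlier bond formation there. Against that, the vinyl group on C6 should build allyl-type character and would hold C6-C8 back. The amide on C5 was thought to discourage close approach at that carbon. The forecaster concluded that the imbalance would be mild, with C6-C8 slightly shorter than C5-C3.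

A neural network potential named OrbMol v2 supplied the structures and energies. The potential stands in for ωB97M-V/def2-TZVPD. A small network taught on related steps at the potential's target DFT level corrected geometries and energies alike. Barriers count from the complex of the two partners, in gas-phase electronic energy.

For the climb itself, the calculation returns an activation barrier of 18.2 kcal/mol. The blind forecast of 20.0 kcal/mol for the barrier lay 1.8 kcal/mol too high. The start is one located arrangement of the partners, in one conformer, which need not be the lowest.

For the step as a whole, the energy balance is a reaction energy of -23.1 kcal/mol between the two end minima. The product has C6-C8 measuring 1.56 Å at the path's end and C5-C3 measuring 1.57 Å at the path's end.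

Now the saddle point. GFN2-xTB supplied the Wiberg bond orders and the charges. The two new bonds carry a bond order of 0.35 for C6-C8 in the transition structure and a bond order of 0.30 for C5-C3. The alkene of the substrate shows a bond order of 1.41 for C6-C5. Inside the cyclopentadiene ring stand a bond order of 1.45 for C8-C1, a bond order of 1.40 for C1-C7 and a bond order of 1.47 for C7-C3.

Turning to distances in the same structure, the computed geometry shows a C6-C8 separation of 2.13 Å in the transition structure. The guess of 2.20 Å for C6-C8 proved 0.07 Å too long. The second new bond appears with C5-C3 measuring 2.25 Å in the transition state. The forecast of 2.30 Å for C5-C3 lay 0.05 Å too long. The carbonyl group on the alkene lies under the diene (endo), and the other approach is not told here.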